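The reactant `CC[S@+:8]([CH2:2][CH3:7])[CH-:6]c1ccccc1` has a sulfur, S8, with a formal positive charge and three carbon neighbours: an unlabelled ethyl group, the labelled ethyl group through C2, and C6. C6 bears the formal negative charge, one hydrogen and a phenyl ring. C2 is the methylene carbon of the labelled ethyl group, bonded to S8 and C7. C7 is its methyl end, and one of its three hydrogens is H7.

How does the whole step look as drawn? It is `CC[S@+:8]([CH2:2][CH3:7])[CH-:6]c1ccccc1>>[CH2:7]=[CH2:2].CC[S:8][CH2:6]c1ccccc1`.

As drawn, from left to right, this step is an alpha',beta elimination of a free sulfonium ylide over five centres, the ylide carbon taking the beta hydrogen, giving an alkene and a sulfide.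

Which molecules stand on the product side? There are two, and neither has a formal charge. One is ethene, `[CH2:7]=[CH2:2]`, made of C7 and C2. The other is the sulfide `CC[S:8][CH2:6]c1ccccc1`, in which S8 has two carbon neighbours, the unlabelled ethyl group and C6. C6 there bears the phenyl ring and two hydrogens, one of them the former H7.

Which bonds are new, and which are gone? H7-C6 forms, and H7-C7 breaks: H7 passes from C7 to C6. C2-S8 breaks. C7-C2 rises to a double bond.

The energies are electronic, in the gas phase; a reaction energy is the difference between the separate, relaxed molecules of the two sides; only the level of the energy changes: the geometries are those of B3LYP-D3(BJ)/def2-SVP.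

At B3LYP/def2-SVP this step's reaction energy is -24.8 kcal/mol; at B3LYP-D3(BJ)/def2-SVP it is -20.7 kcal/mol; the shift is +4.1 kcal/mol.

Over 50 counted steps of this class, the shift has its median at +7.3 kcal/mol; +5.0 kcal/mol to +9.6 kcal/mol holds eight of ten; among those counted, this step lies under that span.

Given a further step of the class, add 7.3 kcal/mol to its reaction energy at B3LYP/def2-SVP to estimate the one at B3LYP-D3(BJ)/def2-SVP, usually to within 2.3 kcal/mol (how far the span above reaches from its median); that margin is on the change of level alone.

This step by the rule: -24.8 kcal/mol plus 7.3 kcal/mol comes to -17.5 kcal/mol, against -20.7 kcal/mol at B3LYP-D3(BJ)/def2-SVP; 3.2 kcal/mol apart, outside the margin.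

How often such an estimate holds was counted on some computed cases of the class; for further cases it may hold less often.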